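`[H]/N=C/[NH:7]/[CH:4]=[C:8](\C)C=C`

Three atoms, N7, C4 and C8, make up the ring in which the bonds change at the saddle point of this step: `[H]/N=C/[NH:7]/[CH:4]=[C:8](\C)C=C>>[H]/N=C/[N@H+:7]1[CH-:4][C@@:8]1(C)C=C`. A carbon-nitrogen bond forms and a carbon-carbon double bond becomes a single bond: this step and the other members of its class, steps that start from one molecule, taken from a public data set and computed anew, share this pattern of bonds. The class takes in which changing bonds share an atom and leaves out all else in a structure; in size the members go up to 10 non-hydrogen atoms. The reactant is an uncharged open chain. N7 bears one hydrogen and has two carbon neighbours: C4 and the carbon of an imine unit, whose own nitrogen carries a hydrogen at the end of the chain. C4 bears one hydrogen and is joined to C8 by a double bond. C8 bears a methyl group and a vinyl group, and the double bond of that vinyl group together with the double bond from C8 to C4 makes this part of the chain a conjugated diene. N7 and C8 are not bonded in the reactant; they share C4 as a neighbour. In the step the new N7-C8 bond forms, and C8-C4 drops to a single bond. The product carries a three-membered ring of N7, C4 and C8, drawn with two formal charges of opposite sign. N7 bears the positive charge and is bonded to its hydrogen, the imine carbon, C4 and C8. C4 bears the negative charge and its hydrogen. C8 is now bonded to one nitrogen and three carbons. In this class one molecule passes through the saddle point; level, geometries and harmonic frequencies: B3LYP-D3(BJ)/def2-SVP, gas phase; both barriers count from the minimum at the reactant end of the path. The energy that vibrations keep at absolute zero, the zero-point energy, differs between starting point and saddle point: that difference is added to the electronic barrier. This step's barrier: 82.9 kcal/mol in electronic energy, 80.6 kcal/mol with zero-point energy; the correction is -2.3 kcal/mol. In the 77 steps counted for this class the median correction is -2.0 kcal/mol, four in five from -2.7 kcal/mol to -1.3 kcal/mol; this step's correction lies inside that range. With only the electronic barrier of a further step in hand: take off 2.0 kcal/mol, keep 0.7 kcal/mol as margin; at least four of five counted steps lay inside. Here: 82.9 kcal/mol less 2.0 kcal/mol leaves 80.9 kcal/mol, against 80.6 kcal/mol computed: 0.3 kcal/mol apart, inside the margin.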